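Bonds to make and break, read straight off `CC(C)/[N:5]=[C:7](\C)[O:8][c:9]1ccccc1>>CC(C)[N:5]([C:7](C)=[O:8])[c:9]1ccccc1`: C9-N5 is new on the product side, and C9-O8 is gone. As drawn, from left to right, this step is a Chapman rearrangement. The left side is `C/[C:7](=[N:5]\C(C)C)[O:8][c:9]1ccccc1`, an aryl imidate: a single neutral molecule in which O8 bridges C7 and C9, the ring carbon of the phenyl group. N5 has no bond to the ring there; its double bond runs to C7, and it carries the isopropyl group. The right side is `C[C:7](=[O:8])[N:5]([c:9]1ccccc1)C(C)C`, a tertiary amide, again one neutral molecule and an isomer of the left side. Its carbonyl oxygen is O8, bonded to C7 alone, and N5 has three single bonds, one of them to C9. Two further bonds change in the drawing: O8-C7 rises to a double bond and C7-N5 drops to a single bond. At the reacting atoms, C9 bears no group beyond its own ring, the phenyl ring has no substituent, and C7 carries a methyl group. The atom that changes partners is C9, and the chain it spans is three atoms long, with O8 and N5 at its ends and C7 between them. Energies, geometries and harmonic frequencies alike come from B3LYP-D3(BJ)/def2-SVP, gas phase; the class is one in which one molecule becomes another; for both reaction energies the reactant side's energy is taken off the product side's: a difference between the reactant and the product, each at its lowest located minimum. In electronic energy the reaction energy is -21.0 kcal/mol, with zero-point energy -20.1 kcal/mol: this step's correction comes to +0.9 kcal/mol. Zero-point energy is what vibrations hold even at absolute zero; as many molecules leave as entered, and what changes is how stiff the vibrations are. Across all classes, over 14,077 computed steps in which one molecule becomes another (none larger than 26 non-hydrogen atoms), the corrections centre on a median of 0.0 kcal/mol, with four in five between -0.9 kcal/mol and +1.8 kcal/mol; a step of an unknown class can go by its electronic reaction energy alone, give or take 1.8 kcal/mol. In this class by itself 151 steps are counted: a median correction of +0.6 kcal/mol, with four in five from +0.3 kcal/mol to +0.8 kcal/mol; the step told here stands over that range. To estimate the reaction energy with zero-point energy of a further step of this class, add 0.6 kcal/mol to its electronic reaction energy and allow 0.3 kcal/mol, that range's farthest reach from its median; the two margins come from how far the corrections scatter; the error of the level itself is in neither. Here the rule by the count of molecules leaves -21.0 kcal/mol as it stands, and the calculation gives -20.1 kcal/mol: a gap of 0.9 kcal/mol, inside that rule's margin of 1.8 kcal/mol. The class's rule on this step: -21.0 kcal/mol plus 0.6 kcal/mol gives -20.4 kcal/mol, 0.3 kcal/mol from the computed -20.1 kcal/mol, inside the class's margin of 0.3 kcal/mol; the nearer estimate is the class's; since the class's margin is the longer side of the class's range, a step beyond the end nearer the median can still lie inside that margin.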